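I start with what is drawn. In `Cl[C:8]#[N+:7][O-:1]` a chlorine sits on C8, C8 is triply bonded to N7, and N7 carries the oxide O1. In `CN(C)/[CH:2]=[CH:5]/C=O` the dimethylamino group sits on C2 and the aldehyde group on C5, across the double bond. The product is `CN(C)[C@@H:2]1[O:1][N:7]=[C:8](Cl)[C@H:5]1C=O`. Two bonds form: C8-C5 closes, O1-C2 closes. C8-N7 drops to a double bond. C5-C2 drops to a single bond. The reacting atoms form a ring of five atoms at the saddle point. I commit to that.

Now the questions. How high is the barrier? In which kind of energy do I quote it? From where do I count it?

I fix a convention: energies are given in electronic energy at ωB97M-V/def2-TZVP//B3LYP-D3(BJ)/def2-SVP in the gas phase, unless something else is named, and a barrier is counted from the separated molecules. With that fixed, the calculation finds a barrier of 5.3 kcal/mol in electronic energy above the separated molecules at ωB97M-V/def2-TZVP//B3LYP-D3(BJ)/def2-SVP in the gas phase.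

Next, the kind of energy, one rung at a time. Zero-point energy comes in, and the saddle point now shows a barrier of 5.8 kcal/mol in electronic energy with zero-point energy above the separated molecules at ωB97M-V/def2-TZVP//B3LYP-D3(BJ)/def2-SVP in the gas phase. On the enthalpy rung I get a barrier of 5.0 kcal/mol in enthalpy above the separated molecules at ωB97M-V/def2-TZVP//B3LYP-D3(BJ)/def2-SVP in the gas phase.

The next rung needs a definition. The free energy of activation is the free energy of the transition state minus that of the chosen starting point, at a stated temperature and standard state. What does this rung do to the number? The computed answer is a barrier of 19.3 kcal/mol in free energy (harmonic, 1 atm) above the separated molecules at ωB97M-V/def2-TZVP//B3LYP-D3(BJ)/def2-SVP in the gas phase. How do the low modes enter? Treated after Grimme, they leave a barrier of 18.6 kcal/mol in free energy (low modes after Grimme, 1 atm) above the separated molecules at ωB97M-V/def2-TZVP//B3LYP-D3(BJ)/def2-SVP in the gas phase. And the standard state? Changing it, I arrive at a barrier of 16.7 kcal/mol in free energy (low modes after Grimme, 1 M) above the separated molecules at ωB97M-V/def2-TZVP//B3LYP-D3(BJ)/def2-SVP in the gas phase.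

Same saddle point throughout. I move on to the zero. What is the climb from the other starting point? Counted that way the step has a barrier of 12.9 kcal/mol in electronic energy above the complex of the two partners at ωB97M-V/def2-TZVP//B3LYP-D3(BJ)/def2-SVP in the gas phase. With the Grimme treatment, the same zero yields a barrier of 14.3 kcal/mol in free energy (low modes after Grimme, 1 atm) above the complex of the two partners at ωB97M-V/def2-TZVP//B3LYP-D3(BJ)/def2-SVP in the gas phase.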